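`Br[C:8]([CH:5]=[CH2:7])=[CH2:9].c1csc([CH:4]=[O:1])c1`

How far does the group on C8 move the barrier when a diene adds across the carbon-oxygen double bond of an aldehyde? Let us draw it out, with the bromo member as our example: `Br[C:8]([CH:5]=[CH2:7])=[CH2:9].c1csc([CH:4]=[O:1])c1>>Br[C:8]1=[CH:5][CH2:7][O:1][C@H:4](c2cccs2)[CH2:9]1`. The aldehyde `[O:1]=[CH:4]c1cccs1` is the same in all seven members, and the diene differs only in that one group. The labels on the reacting atoms stay the same throughout. C9-C4 forms, and C7-O1 forms. The atoms C8, C5, C7, O1, C4 and C9 make up a ring of six atoms at the transition state in every member. C4-O1 drops to a single bond, as do C9-C8 and C5-C7, and C8-C5 rises to a double bond.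

Where does the varied group sit? It sits on C8, an inner carbon of the diene, which takes up no new bond of its own. C8 is bonded directly to C9, and C7 lies two bonds away from it, through C5. In the product `Br[C:8]1=[CH:5][CH2:7][O:1][C@H:4](c2cccs2)[CH2:9]1` the group stays on C8, on the double bond of the new ring.

We can sort the members by the atom attached to C8. In three of them that atom is a halogen: bromo `C=CC(=C)Br`, chloro `C=CC(=C)Cl` and fluoro `C=CC(=C)F`. In the other four it is a carbon: trifluoromethyl `C=CC(=C)C(F)(F)F`, cyano `C=CC(=C)C#N`, formyl `C=CC(=C)C=O` and methyl `C=CC(=C)C`. That carbon carries a multiple bond in the cyano and formyl groups, and single bonds alone in the methyl and trifluoromethyl groups.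

How high is the barrier for each group, and what changes along with it? Let us fix our ground. What follows is electronic energy at ωB97M-V/def2-TZVP on geometries from B3LYP-D3(BJ)/def2-SVP in the gas phase wherever nothing else is named, with each barrier counted from the separated molecules.

We take the groups in pairs, beginning with a halogen and a carbon group: the barrier in electronic energy above the separated molecules at ωB97M-V/def2-TZVP//B3LYP-D3(BJ)/def2-SVP in the gas phase for the bromo member, 25.3 kcal/mol, and that for the trifluoromethyl member, 25.9 kcal/mol, are about the same. The next pair goes on the board beside it: the barrier in electronic energy above the separated molecules at ωB97M-V/def2-TZVP//B3LYP-D3(BJ)/def2-SVP in the gas phase for the cyano member, 26.9 kcal/mol, is higher than that for the chloro member, 25.2 kcal/mol. Now the formyl and methyl groups: the barrier in electronic energy above the separated molecules at ωB97M-V/def2-TZVP//B3LYP-D3(BJ)/def2-SVP in the gas phase for the formyl member, 24.5 kcal/mol, and that for the methyl member, 25.0 kcal/mol, are about the same. That leaves the fluoro group, with a barrier of 25.4 kcal/mol in electronic energy above the separated molecules at ωB97M-V/def2-TZVP//B3LYP-D3(BJ)/def2-SVP in the gas phase for the fluoro member. The seven members span a range of 2.4 kcal/mol between the lowest and the highest value of the barrier in electronic energy above the separated molecules at ωB97M-V/def2-TZVP//B3LYP-D3(BJ)/def2-SVP in the gas phase in the series.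

Does the reaction energy change along with the barrier? We write all seven down, in rising order of the reaction energy in electronic energy between the separate, relaxed molecules of the two sides at ωB97M-V/def2-TZVP//B3LYP-D3(BJ)/def2-SVP in the gas phase: the formyl member, -27.6 kcal/mol; the trifluoromethyl member, -25.8 kcal/mol; the cyano member, -23.7 kcal/mol, and the bromo member, -23.6 kcal/mol, and the chloro member, -23.3 kcal/mol, and the methyl member, -23.0 kcal/mol, and the fluoro member, -22.8 kcal/mol, about the same. Across the series the barrier in electronic energy above the separated molecules at ωB97M-V/def2-TZVP//B3LYP-D3(BJ)/def2-SVP in the gas phase shows no usable straight-line relation with the reaction energy in electronic energy between the separate, relaxed molecules of the two sides at ωB97M-V/def2-TZVP//B3LYP-D3(BJ)/def2-SVP in the gas phase.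

Now the transition state itself. How far have C9-C4 and C7-O1 come there? The bond orders are of Wiberg's kind, in the IAO basis and the charges are IAO charges, at B3LYP-D3(BJ)/def2-SVP. We begin with its place on the path: the transition state is central in all seven members. On average the two forming bonds stand at 44% of their change in bond order at the transition state of the bromo member. Do the two new bonds stand level with each other? C7-O1 and C9-C4 are about equally far along at the transition state of the bromo member, and C7-O1 and C9-C4 are about equally far along at the transition state of the cyano member. At the transition state of the chloro member, C9-C4 and C7-O1 are about equally far along, and at the transition state of the formyl member, C9-C4 and C7-O1 are about equally far along.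

How evenly do the bonds change for the other three groups? We write down a synchronicity of 0.95 at the transition state of the methyl member, a synchronicity of 0.97 at the transition state of the fluoro member and a synchronicity of 0.94 at the transition state of the trifluoromethyl member.

One further look, at C9, the carbon next to the group: what charge does it carry? The calculation has a charge of -0.27 e on C9 at the transition state of the formyl member, a charge of -0.29 e on C9 at the transition state of the cyano member and a charge of -0.34 e on C9 at the transition state of the fluoro member.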